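`C1C[N+:2]([O-:5])=[CH:7]C1.CCC[C:8]#[N:1]`

Two bonds have to be made in this step, C7-N1 and O5-C8, and as drawn none has to be broken outright: `C1C[N+:2]([O-:5])=[CH:7]C1.CCC[C:8]#[N:1]>>CCC[C:8]1=[N:1][C@@H:7]2CCC[N:2]2[O:5]1`. Read the left side with me. The first partner, `C1C[N+:2]([O-:5])=[CH:7]C1`, is a ring of five atoms. Inside that ring N2 carries a double bond to C7, and outside the ring O5 is attached to N2; N2 bears the formal plus charge and O5 the formal minus charge. The second partner, `CCC[C:8]#[N:1]`, is a straight chain of four carbons that ends in C8, and C8 is joined to N1 by a triple bond.

Now go to the right side, `CCC[C:8]1=[N:1][C@@H:7]2CCC[N:2]2[O:5]1`. C7 is bonded to N1 and O5 to C8, and you can count a new ring of five atoms: O5, N2, C7, N1, C8. The old ring is still there, and the two rings share C7-N2. The propyl chain stays on C8. You also see what the drawing asks of the bonds already present: C7-N2 drops to a single bond, and N1-C8 is drawn double where it was triple. The formal charges on N2 and O5 are gone from the drawing.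

The step drawn here, read from left to right, is a 1,3-dipolar cycloaddition of a nitrone to a nitrile.

Now take C7-N1 and O5-C8 along the path. Note that unless something else is named, an energy here is an electronic energy at B3LYP-D3(BJ)/def2-SVP in the gas phase, and a barrier is counted from the complex of the two partners. Note also that the charges are IAO charges and the bond orders are of Wiberg's kind, in the IAO basis. The path has a single stage.

You keep your eye on two pairs of atoms, C7 with N1 and O5 with C8. How far apart do they stand? 3% into the stretch of the path in which the bonds change, the electronic energy at B3LYP-D3(BJ)/def2-SVP in the gas phase stands at 8.7 kcal/mol above the complex of the two partners; C7-N1 is 2.57 Å long (bond order 0.05), O5-C8 is 2.47 Å long (0.07).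

O5 and C7 are both bonded to N2. What have C7-N1 and O5-C8 become further along? 50% into that stretch the energy stands at 20.2 kcal/mol; C7-N1 is 2.12 Å long (bond order 0.31), O5-C8 is 1.93 Å long (0.37). The point at 50% of that stretch is not the path's end: its energy stands 33.8 kcal/mol above the minimum at the product end of the path. The calculation gives a reaction energy of -13.6 kcal/mol in electronic energy between the minima at the two ends of the path at B3LYP-D3(BJ)/def2-SVP in the gas phase.

Where does the transition state lie? The transition state comes at 55% of the stretch of the path in which the bonds change. How high is it? The path carries a 20.8 kcal/mol barrier in electronic energy above the complex of the two partners at B3LYP-D3(BJ)/def2-SVP in the gas phase. Beside it stands a 20.5 kcal/mol barrier in electronic energy above the complex of the two partners at ωB97M-V/def2-TZVP//B3LYP-D3(BJ)/def2-SVP in the gas phase.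

How far have the bond changes come there? Judged by how far the bond changes have come at the transition state, 41% on average (under 40% early, over 60% late), the transition state is central; the per cent of the stretch says where it lies on the way, which is another measure.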